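`C[C:9]1(C)[CH:4]=[C:1](c2cc(F)cc(F)c2)[CH:6]=[CH:8][S:2]1>>C[C:9](C)=[CH:4]/[C:1](c1cc(F)cc(F)c1)=[CH:6]\[CH:8]=[S:2]`

`CCO[C:1]1=[CH:4][C:9](C)(C)[S:2][CH:8]=[CH:6]1>>CCO/[C:1]([CH:4]=[C:9](C)C)=[CH:6]/[CH:8]=[S:2]`

As drawn, from left to right, either reaction is a six-electron ring opening of a 2H-thiopyran, in which the bond from sulfur to the saturated ring carbon breaks, to an open-chain thiocarbonyl compound with a cis middle double bond.

The single change between the two structures is the group on C1: a 3,5-difluorophenyl ring in the 3,5-difluorophenyl member, an ethoxy group bound through its oxygen in the ethoxy member. Everything else is common to both reactants. Each reactant is a six-membered ring that holds one sulfur atom. Going round from sulfur, the ring atoms are S2, C8, C6, C1, C4 and C9. The drawn double bonds are C6-C8 and C4-C1, and the saturated carbon C9 carries two methyl groups. In both reactions S2-C9 breaks and no new bond forms, so the ring opens. S2-C8 rises to a double bond, C9-C4 rises to a double bond and C1-C6 rises to a double bond, whereas C4-C1 drops to a single bond and C6-C8 drops to a single bond. The changed group is attached to neither end of the breaking bond. C1 stands opposite S2 across the ring and is separated from C9 by C4, so the group sits further off from S2-C9, on an atom whose two ring bonds change order. Each product is an open chain running from S2 through C8, C6, C1 and C4 to C9, with the thiocarbonyl group at the S2 end, the two methyl groups at the C9 end, and the 3,5-difluorophenyl or ethoxy group on C1.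

For either member a barrier is the height above the reactant at its lowest located minimum; a gap is called only where it is larger than 1.0 kcal/mol; all barriers here are electronic energies in the gas phase; the geometries come from B3LYP-D3(BJ)/def2-SVP for both levels. For the 3,5-difluorophenyl member the barrier at M06-2X/def2-TZVP is 28.8 kcal/mol, for the ethoxy member it is 27.3 kcal/mol: the two lie 1.5 kcal/mol apart, and the ethoxy member has the lower barrier. At ωB97M-V/def2-TZVP one finds a barrier of 30.2 kcal/mol for the 3,5-difluorophenyl member and of 28.4 kcal/mol for the ethoxy member; between the two lies a gap of 1.8 kcal/mol, the ethoxy member being the lower. Going from M06-2X/def2-TZVP to ωB97M-V/def2-TZVP, the barrier of the 3,5-difluorophenyl member moves by +1.4 kcal/mol, that of the ethoxy member by +1.1 kcal/mol; the gap between the two, counted as the ethoxy member's barrier less the 3,5-difluorophenyl member's, changes from -1.5 kcal/mol to -1.8 kcal/mol, by 0.3 kcal/mol. Across 263 counted pairs of 242 reactions in this class, the same change of level moves a barrier by 1.2 kcal/mol in the median and a pair's gap by 0.2 kcal/mol, sizes without sign; eight of ten gaps move by 0.4 kcal/mol or less; the order that is called at M06-2X/def2-TZVP, in 154 pairs, stands at ωB97M-V/def2-TZVP in 148, is turned round in none and is too close to call in 6; this pair is one of those counted. As for a further pair of this class, carry the gap over from M06-2X/def2-TZVP to ωB97M-V/def2-TZVP unchanged and allow 0.4 kcal/mol, which covers eight cases of ten; a single barrier is another matter: its median move, 1.2 kcal/mol, is at least twice the gap's, 0.2 kcal/mol; none of these numbers says how accurate either level is. With 0.3 kcal/mol, the move of this pair's gap lies within the allowance of 0.4 kcal/mol; and the order stands: the lower barrier is the ethoxy member's at M06-2X/def2-TZVP and at ωB97M-V/def2-TZVP.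

How often such an estimate holds was counted on some computed cases of the class; for further cases it may hold less often.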